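Let us start with what the forecaster could see: the structures, the bonds that change, the level and the medium. It saw no number of the calculation, neither an energy nor a length. We put the step on the board: `CS[C:9](=[S:7])[O:8][C@:4]1(C(F)F)CCCC[CH2:5]1>>CS[C:9]([SH:7])=[O:8].FC(F)[C:4]1=[CH:5]CCCC1`. The step drawn here, read from left to right, is a Chugaev elimination.

Let us read the left side together. C4 is a carbon of a six-membered carbocycle, and it carries the difluoromethyl group and O8. C5 is its neighbour in the ring and bears H5. O8 is joined to C9, and C9 carries the thione sulfur S7 and a methylthio group. On the right side we find the ring with a double bond between C4 and C5, and a smaller product in which S7 bears the former H5 and C9 is doubly bonded to O8. So H5-S7 forms, while H5-C5 and C4-O8 break. C5-C4 rises to a double bond, O8-C9 rises to a double bond, and C9-S7 drops to a single bond. The reacting atoms H5, C5, C4, O8, C9 and S7 form a ring of six atoms at the transition state.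

The forecaster reasoned that a fully substituted C4 could tolerate a good deal of positive character once O8 departs. It expected C4-O8 to be stretched at the saddle point for that reason. The forecaster expected H5-C5 to be stretched there as well. The forecaster argued that the difluoromethyl group would pull electron density from C4 and partly counteract the help of the tertiary centre. It concluded that the barrier would lie somewhat under that of a secondary case, though not dramatically so. The forecaster expected the transition state to be central.

Now to the calculation. The saddle point on this path has a single imaginary frequency of 349i cm-1. Here the level is ωB97M-V/def2-TZVP//B3LYP-D3(BJ)/def2-SVP in the gas phase, energies are told in electronic energy and a barrier is measured from the minimum at the reactant end of the path, save where something else is named. How high is the climb? On the geometries optimised at B3LYP-D3(BJ)/def2-SVP, the saddle point's and those of the minima on both sides, the barrier in electronic energy above the minimum at the reactant end of the path in the gas phase comes to 27.9 kcal/mol at B3LYP-D3(BJ)/def2-SVP, 34.9 kcal/mol at M06-2X/6-311+G(d,p), 36.0 kcal/mol at M06-2X/def2-TZVP, 28.6 kcal/mol at PBE0-D3(BJ)/def2-TZVP and 34.0 kcal/mol at ωB97M-V/def2-TZVP. The blind forecast of 34.0 kcal/mol for the barrier in electronic energy above the minimum at the reactant end of the path at ωB97M-V/def2-TZVP//B3LYP-D3(BJ)/def2-SVP in the gas phase came out exactly right, which counts as a hit. The step as a whole comes to a -3.8 kcal/mol reaction energy between the minima at the two ends of the path, in electronic energy at ωB97M-V/def2-TZVP//B3LYP-D3(BJ)/def2-SVP in the gas phase.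

Next we turn to the geometry. For the carbon-hydrogen bond we have H5-C5 at 1.10 Å at the reactant end of the path and H5-C5 at 1.23 Å at the transition state. The forecast of 1.40 Å for H5-C5 came out 0.17 Å too long. The carbon-oxygen bond shows C4-O8 at 1.46 Å at the reactant end of the path and C4-O8 at 2.16 Å at the transition state. The forecast of 1.98 Å for C4-O8 came out 0.18 Å too short. On the sulfur side we find H5-S7 at 1.82 Å and H5-S7 at 1.35 Å at the product end of the path. The optimised structure also has an angle H5-C5-C4-O8 of 12° at the transition state.

What do the bonds look like electronically? By bond order is meant the Wiberg bond order in the IAO basis, by charge the IAO charge, at B3LYP-D3(BJ)/def2-SVP. The three drawn bonds show an H5-S7 bond order of 0.30 at the transition state, an H5-C5 bond order of 0.59 and a C4-O8 bond order of 0.23. The other bonds of the ring of six atoms show a C5-C4 bond order of 1.29, an O8-C9 bond order of 1.53 and a C9-S7 bond order of 1.27. On the oxygen we see O8 with a charge of -0.31 e at the reactant end of the path and O8 with a charge of -0.45 e at the transition state.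

How far has each bond come? H5-S7 has covered 31% of the way to its product bond order, and H5-C5 has covered 37% of the way to its product bond order. For the carbon-oxygen bond, C4-O8 has covered 73% of the way to its product bond order. On average the three forming and breaking bonds stand at 47% of their change in bond order. The blind forecast that the transition state would be central holds: this is a central transition state.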